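`Clc1ccc([C:2](CCCN2CCCc3ccccc32)=[O:6])cc1.[IrH+:5]<-1<-2<-3<-4<-5(<-[cH]6[cH]2[cH]3[cH]4[cH-]65)[O:3]CC[NH:1]1C`

I look first at what survives the step. The benzene ring with its chlorine survives. The chain of methylene groups from the carbonyl carbon to the ring nitrogen survives. The fused ring system around that nitrogen, a saturated ring on a benzene ring, survives too. On the metal side, the ring ligand stays on iridium and the methyl group stays on N1. O3 and N1 stay linked through their ethylene bridge. Now I write the step out.

`Clc1ccc([C:2](CCCN2CCCc3ccccc32)=[O:6])cc1.[IrH+:5]<-1<-2<-3<-4<-5(<-[cH]6[cH]2[cH]3[cH]4[cH-]65)[O:3]CC[NH:1]1C>>Clc1ccc([C@H:2](CCCN2CCCc3ccccc32)[OH:6])cc1.[Ir+:5]<-1<-2<-3<-45(<-[cH-]6[cH]4[cH]1[cH]2[cH]63)[O:3]CC[N:1]5C`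

The neural network potential OrbMol v2 gave both geometries and energies. I take the drawing label by label. C2 carries the aryl ring, the chain and O6. What happens here is a transfer of two hydrogens, one from iridium and one from nitrogen, to a carbonyl group. The organic partner enters as a ketone and leaves as a secondary alcohol, with C2 as a stereocentre. As the drawing has it, C2-H5 and O6-H1 form while Ir5-H5 and N1-H1 break.

Now the metal. The ligands on Ir5 at the start include cyclopentadienyl and an amino alkoxide. Ir5 holds O3 and N1 as a chelate, and H5 sits on Ir5 as a hydride. The charges drawn on the metal and on its ring cancel, and the complex is neutral.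

The drawing leaves things open, and I put them as questions. Do the ketone and the metal complex stay apart on either side of the step? The two molecules lie together as one complex at the start and at the end. Which way round do they sit? The aromatic ring on C2 faces the ring ligand of Ir5, and the opposite arrangement was not computed. Does H5 reach C2 before H1 leaves N1, or do they travel in a single motion? At the transition state the hydride lies nearer to carbon than to the metal but still bridges both, and the proton is on the move.

I follow H5 first. Ir5-H5 is 1.59 Å at the start and 1.96 Å at the transition state. C2-H5 is 1.21 Å at the transition state and 1.10 Å at the end. I follow H1 next. At the start N1-H1 is 1.02 Å, at the transition state 1.17 Å. No length is given for O6-H1 in the transition structure, where the method is less sure. At the end O6-H1 reads 0.98 Å. What paths do the travelling hydrogens take between their heavy atoms? The angle Ir5-H5-C2 is 145° at the transition state, and at the saddle point the angle N1-H1-O6 comes to 170°. How far does the carbonyl link travel toward an alcohol link? O6-C2 runs from 1.22 Å at the start to 1.33 Å at the saddle and to 1.41 Å at the end. Does the chelate hold on to the metal throughout? At the start Ir5-N1 is 2.15 Å, at the saddle point 2.08 Å, at the end 1.95 Å, and Ir5-O3 is 2.05 Å at the start, 1.99 Å in the transition state and 1.96 Å at the end.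

OrbMol v2 was fitted to ωB97M-V/def2-TZVPD; a small network trained at this level on similar steps corrected its electronic energies. Now I climb the energy ladder. Barriers are counted from the starting form, in gas-phase electronic energy. The path passes through a saddle point 20.1 kcal/mol above the start. The start is one located arrangement of the partners, in one conformer, which need not be the lowest. The second minimum sits 3.9 kcal/mol above the first. Electronic energies contain no zero-point energy, while a hydrogen moves in this step. The earlier and later steps of the cycle were not computed.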